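The groups next to ruthenium open this case, and the step that carries them is this one: `NC(=O)c1c(F)ccc(OCC[C:3](c2ccccc2)=[O:6])c1F.[RuH2:4]<-1<-2(<-[C-]#[O+])<-[P](CC[NH:1]2CC[P]1(C)C)(C)C>>NC(=O)c1c(F)ccc(OCC[C@H:3](c2ccccc2)[O-:6])c1F.[RuH+:4]<-1<-2(<-[C-]#[O+])<-[P](CC[NH:1]1CC[P]2(C)C)(C)C`
In the starting complex Ru4 carries carbon monoxide and an amine pincer with two dimethylphosphino arms. Ru4 also bears H4 and a further hydrogen, and N1 bears H1. Each phosphorus arm forms a five-membered chelate ring with Ru4 and N1, and the amine nitrogen sits between the arms. Arrows in the drawing mark ligands that give both electrons of the bond. Energies and coordinates were taken from a neural network potential named OrbMol v2. The other partner is an aromatic ring with two fluorines and a primary amide, and its ether chain ends in a phenyl ketone, where C3 is bonded to O6. The two molecules make up one complex at the start. The drawing shows a hydride transfer from ruthenium to a carbonyl carbon, which gives an ion pair. By the drawing, C3-H4 forms while Ru4-H4 breaks.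

The drawing leaves several matters open. How far does H4 stand from Ru4 and from C3 at the transition state? Does H1 stay on N1 while O6 comes within reach? What holds the partners together in the product form? What does the climb cost, and where does the step end?

The reactant form comes first. No bond lengths are given for the start and the end, as too few were checked. The transition state follows. At the transition state C3-H4 is 1.68 Å, and Ru4-H4 is 1.75 Å at the saddle. O6···H1 reads 1.79 Å at the saddle, and N1-H1 is 1.03 Å at the transition state. At the saddle point O6-C3 stands at 1.25 Å, and at the transition state Ru4-N1 stands at 2.18 Å. The angle Ru4-H4-C3 measures 147° at the transition state, and at the saddle point the angle N1-H1-O6 comes to 158°.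

The product form comes last. C3 now carries the phenyl ring, the former H4, O6 and the ether chain. The step ends at an ion pair, in which O6 is held by H1 on N1. The drawing leaves it out, but at the end H4 is still held by Ru4 as well.

The energies remain. OrbMol v2 was fitted to ωB97M-V/def2-TZVPD, and a small network taught at that level on similar steps corrected its electronic energies. Zero-point energy is not part of the electronic energies, while a hydrogen moves in this step. Gas-phase electronic energy is meant, measured from the starting minimum. The step requires a climb of 5.5 kcal/mol to the saddle point. The start is one located arrangement of the partners, in one conformer, which need not be the lowest. The step ends 1.5 kcal/mol below its start. The other steps of the cycle were not computed.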